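`[CH2:3]=[O+:8][O-:7].CC(=O)O[CH:1]=[C:9](C)C`

Read the drawing for what sits at the reacting atoms: an acetoxy group on C1 of the alkene, two methyl groups on C9, and two hydrogens on C3 of the carbonyl oxide. The reaction as drawn is `[CH2:3]=[O+:8][O-:7].CC(=O)O[CH:1]=[C:9](C)C>>CC(=O)O[C@@H:1]1[CH2:3][O:8][O:7][C:9]1(C)C`. As drawn, from left to right, this step is a 1,3-dipolar cycloaddition of a carbonyl oxide to an alkene. The carbonyl oxide `[CH2:3]=[O+:8][O-:7]` is a chain of three heavy atoms, C3, O8 and O7, with a formal plus charge on the middle atom O8 and a formal minus charge on the end atom O7. C3 is a methylene end, joined to O8 by a double bond. The alkene `CC(=O)O[CH:1]=[C:9](C)C` is an acetate ester whose single-bonded oxygen is attached to C1, one end of the double bond; C9 is the other end. C1 carries one hydrogen and C9 carries none. The product `CC(=O)O[C@@H:1]1[CH2:3][O:8][O:7][C:9]1(C)C` is one molecule, with a five-membered ring made up of three carbons and two oxygens. Two new bonds join the partners: C3-C1 forms at the carbon end of the carbonyl oxide, and O7-C9 forms at its oxygen end. C3-O8 drops to a single bond, and C1-C9 drops to a single bond. Both formal charges are gone on the product side. C1 becomes a stereocentre, drawn with one configuration. For both reaction energies the reactant side's energy is taken off the product side's: a difference between the separate, relaxed molecules of the two sides; throughout this class two molecules become one; the level is B3LYP-D3(BJ)/def2-SVP in the gas phase, for geometries and harmonic frequencies too; each species counts as an ideal gas at 1 atm, 298.15 K. A correction of +18.5 kcal/mol leads from this step's reaction energy of -69.1 kcal/mol in electronic energy to -50.6 kcal/mol in free energy. By itself the entropy term is +14.7 kcal/mol: of two molecules' translation and rotation only one molecule's is left in the product; beside the entropy term stands +3.8 kcal/mol of zero-point energy and thermal enthalpy. For the 22,021 computed steps of whatever class in which two molecules become one, the largest with 28 non-hydrogen atoms, around a median of +18.1 kcal/mol, four in five of the corrections lie from +16.1 kcal/mol to +19.7 kcal/mol; for a similar step of a class not counted here: add 18.1 kcal/mol to its electronic reaction energy; margin 2.0 kcal/mol. That count is mostly of cycloadditions, though, and a whole class of any kind can lie outside its margin, often at about 15 kcal/mol. The 241 steps counted for this class have their median correction at +17.9 kcal/mol, and four in five of the corrections lie between +17.2 kcal/mol and +18.6 kcal/mol; this step lies inside that range. To estimate the reaction energy in free energy of a further step of this class, add 17.9 kcal/mol to its electronic reaction energy and allow 0.7 kcal/mol, as far as that range reaches from the median; a margin here is on the correction alone, not on the reaction energy's own accuracy. For this step the count of molecules alone leads to -51.0 kcal/mol, the calculation to -50.6 kcal/mol: a gap of 0.4 kcal/mol, inside the count's margin of 2.0 kcal/mol. With the class known, -69.1 kcal/mol plus 17.9 kcal/mol comes to -51.2 kcal/mol, which leaves 0.6 kcal/mol to the computed -50.6 kcal/mol, inside the class's margin of 0.7 kcal/mol; here the coarser rule comes nearer.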